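`C[C:9]#[N+:1][S-:3].C[C:8](c1cccnc1)=[CH2:7]>>C[C:9]1=[N:1][S:3][C@:8](C)(c2cccnc2)[CH2:7]1`

`N#CC[C:9]#[N+:1][S-:3].C[C:8](c1cccnc1)=[CH2:7]>>C[C@:8]1(c2cccnc2)[S:3][N:1]=[C:9](CC#N)[CH2:7]1`

As drawn, from left to right, either reaction is a 1,3-dipolar cycloaddition of a nitrile sulfide to an alkene.

The methyl member and the cyanomethyl member share one alkene and one reacting chain of three atoms. In the alkene, the internal carbon C8 carries a methyl group and a pyridine ring, and the terminal methylene carbon is C7. The pyridine ring is attached through a carbon separated from the ring nitrogen by one ring carbon. The reacting chain of the nitrile sulfide runs C9, N1, S3, with C9-N1 drawn as a triple bond, a formal positive charge on N1 and a formal negative charge on S3.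

Two bonds form: C9-C7 and S3-C8. No bond breaks as drawn. C7-C8 drops to a single bond, and C9-N1 is drawn as a double bond in the product.

The one group that is changed stands on C9, an atom that gains a bond. In the methyl member, C9 carries a methyl group. In the cyanomethyl member, C9 carries a methylene carbon bearing a cyano group, which places the cyano group one atom away from C9.

Each product contains a five-membered ring of one sulfur, one nitrogen and three carbons. The changed group stays on the ring, and C8 is drawn as a stereocentre with four different substituents.

At 1.0 kcal/mol or less a gap counts as too close to call; electronic energy and the gas phase hold for every barrier here; each structure is the one optimised at B3LYP-D3(BJ)/def2-SVP, whatever the level of its energy; the two barriers have one kind of zero: the separated molecules.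

At M06-2X/def2-TZVP the barrier is 11.0 kcal/mol for the methyl member and 7.0 kcal/mol for the cyanomethyl member; between the two lies a gap of 4.0 kcal/mol, the cyanomethyl member being the lower.

The barriers at ωB97M-V/def2-TZVP are 9.9 kcal/mol for the methyl member and 6.1 kcal/mol for the cyanomethyl member: the cyanomethyl member has the lower one, by 3.8 kcal/mol.

The barriers move by -1.1 kcal/mol for the methyl member and by -0.9 kcal/mol for the cyanomethyl member between M06-2X/def2-TZVP and ωB97M-V/def2-TZVP: the gap (the cyanomethyl member's barrier less the methyl member's) goes from -4.0 kcal/mol to -3.8 kcal/mol and so moves by 0.2 kcal/mol.

With 1,039 pairs of 586 reactions of this class counted, the same change of level moves a barrier by 1.3 kcal/mol in the median and a pair's gap by 0.3 kcal/mol, sizes without sign; eight of ten gaps move by 0.5 kcal/mol or less; where the gap is called at M06-2X/def2-TZVP, in 696 pairs, the order holds at ωB97M-V/def2-TZVP in 641, turns in none and is too close to call in 55; this pair is among those counted.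

As for a further pair of this class, take the gap at M06-2X/def2-TZVP as the estimate of the gap at ωB97M-V/def2-TZVP, usually to within 0.5 kcal/mol; the barriers themselves move at least twice as far: 1.3 kcal/mol in the median against 0.3 kcal/mol; the 0.5 kcal/mol comes from the spread of the gaps' moves and holds nothing of the error of either level.

Here the gap moves by 0.2 kcal/mol and so lies within the 0.5 kcal/mol that eight of ten keep; the cyanomethyl member has the lower barrier at M06-2X/def2-TZVP and at ωB97M-V/def2-TZVP alike: the order holds.

How often such an estimate holds was counted on some computed cases of the class; for further cases it may hold less often.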